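The bonds to be made in `CCC(=O)[N-:6][N+:3](C)=[CH2:1].FC(F)(F)C[C:4]#[CH:2]>>CCC(=O)[N:6]1[N:3](C)[CH2:1][CH:2]=[C:4]1CC(F)(F)F` are C1-C2 and N6-C4, and no bond is drawn as breaking. C1-N3, drawn double on the left, drops to a single bond, and the triple bond C2-C4 ends as the double bond of the product. C1 is a methylene end bonded to N3, which carries a methyl group and the formal positive charge. N6, bonded to N3, carries the formal negative charge and the propanoyl group. On the other partner, C2 is the terminal alkyne carbon and C4 bears the trifluoroethyl group. The two new bonds close a five-membered ring in the product.

The step drawn here, read from left to right, is a 1,3-dipolar cycloaddition of an azomethine imine to an alkyne.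

The saddle point and the minima on both sides were optimised at B3LYP-D3(BJ)/def2-SVP, and every other level named below is a single point on those geometries. How high does the saddle point lie above the two separated molecules? How much energy separates the two sides of the drawn reaction? And how far do those two numbers differ from level to level?

Here the level is B3LYP-D3(BJ)/def2-SVP in the gas phase, energies are told in electronic energy and a barrier is measured from the separated molecules, save where something else is named. The calculation gives a barrier of 7.0 kcal/mol at B3LYP-D3(BJ)/def2-SVP in the gas phase, in electronic energy, above the separated molecules. For the whole step, it arrives at a -66.7 kcal/mol reaction energy at B3LYP-D3(BJ)/def2-SVP in the gas phase, in electronic energy, between the separate, relaxed molecules of the two sides. Those are the reference numbers for every shift that comes next.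

Two of the single points share the base name of the reference level: B3LYP/6-31G(d) and B3LYP-D3(BJ)/def2-TZVP. Take B3LYP/6-31G(d) to begin. Its saddle point comes out with a barrier of 14.1 kcal/mol at B3LYP/6-31G(d)//B3LYP-D3(BJ)/def2-SVP in the gas phase, in electronic energy, above the separated molecules. The step as a whole carries a -58.4 kcal/mol reaction energy at B3LYP/6-31G(d)//B3LYP-D3(BJ)/def2-SVP in the gas phase, in electronic energy, between the separate, relaxed molecules of the two sides. As for the shift, with B3LYP-D3(BJ)/def2-SVP as the reference, B3LYP/6-31G(d)//B3LYP-D3(BJ)/def2-SVP gives a barrier, counted from the separated molecules, that is 7.1 kcal/mol higher, in electronic energy in the gas phase.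

Now B3LYP-D3(BJ)/def2-TZVP. Here the saddle point carries a barrier of 10.4 kcal/mol at B3LYP-D3(BJ)/def2-TZVP//B3LYP-D3(BJ)/def2-SVP in the gas phase, in electronic energy, above the separated molecules. The two ends of the step stand at a -57.5 kcal/mol reaction energy at B3LYP-D3(BJ)/def2-TZVP//B3LYP-D3(BJ)/def2-SVP in the gas phase, in electronic energy, between the separate, relaxed molecules of the two sides. The shift comes next: with B3LYP-D3(BJ)/def2-SVP as the reference, B3LYP-D3(BJ)/def2-TZVP//B3LYP-D3(BJ)/def2-SVP gives a barrier, counted from the separated molecules, that is 3.4 kcal/mol higher, in electronic energy in the gas phase.

Two further single points share one functional name and differ in basis set. The first of these assigns the saddle point a barrier of 11.4 kcal/mol at ωB97X-D/6-311+G(d,p)//B3LYP-D3(BJ)/def2-SVP in the gas phase, in electronic energy, above the separated molecules. For the step it returns a -66.1 kcal/mol reaction energy at ωB97X-D/6-311+G(d,p)//B3LYP-D3(BJ)/def2-SVP in the gas phase, in electronic energy, between the separate, relaxed molecules of the two sides. Set against the starting numbers, with B3LYP-D3(BJ)/def2-SVP as the reference, ωB97X-D/6-311+G(d,p)//B3LYP-D3(BJ)/def2-SVP gives a barrier, counted from the separated molecules, that is 4.4 kcal/mol higher, in electronic energy in the gas phase.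

The second assigns the saddle point a barrier of 12.8 kcal/mol at ωB97X-D/def2-TZVP//B3LYP-D3(BJ)/def2-SVP in the gas phase, in electronic energy, above the separated molecules. The step then comes to a -64.8 kcal/mol reaction energy at ωB97X-D/def2-TZVP//B3LYP-D3(BJ)/def2-SVP in the gas phase, in electronic energy, between the separate, relaxed molecules of the two sides. Its shift is this one: with B3LYP-D3(BJ)/def2-SVP as the reference, ωB97X-D/def2-TZVP//B3LYP-D3(BJ)/def2-SVP gives a barrier, counted from the separated molecules, that is 5.8 kcal/mol higher, in electronic energy in the gas phase.

One level remains, ωB97M-V/def2-TZVP. The saddle point there has a barrier of 12.2 kcal/mol at ωB97M-V/def2-TZVP//B3LYP-D3(BJ)/def2-SVP in the gas phase, in electronic energy, above the separated molecules. The step carries a -65.3 kcal/mol reaction energy at ωB97M-V/def2-TZVP//B3LYP-D3(BJ)/def2-SVP in the gas phase, in electronic energy, between the separate, relaxed molecules of the two sides. For this last single point, with B3LYP-D3(BJ)/def2-SVP as the reference, ωB97M-V/def2-TZVP//B3LYP-D3(BJ)/def2-SVP gives a barrier, counted from the separated molecules, that is 5.2 kcal/mol higher, in electronic energy in the gas phase.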